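The step drawn as `CCO[C@@H:8]([CH:4]=[CH2:2])[O:5][C:9](N(C)C)=[CH2:1]>>CCO/[CH:8]=[CH:4]/[CH2:2][CH2:1][C:9](N(C)C)=[O:5]` starts from a carbon, C8, that bears an ethoxy group, a hydrogen, a vinyl group and the oxygen O5. The vinyl group consists of C4 and its methylene end C2, joined by a double bond. O5 links C8 to C9, and C9 bears a dimethylamino group and a double bond to the methylene carbon C1. Read from end to end, C1, C9, O5, C8, C4 and C2 make an open chain of six atoms, with a double bond at each end and the single bonds C9-O5, O5-C8 and C8-C4 between them. The two ends of that chain, C1 and C2, are both methylene carbons. The product side shows what becomes of each atom. C1 and C2 are now joined to each other as two methylene groups in a row. C9 is the carbonyl carbon of a dimethylamide group, with O5 as its oxygen. C8 keeps the ethoxy group and is doubly bonded to C4, and this double bond is drawn trans. The stereocentre drawn at C8 in the reactant is gone. C9 keeps its three neighbours, C1, O5 and the nitrogen, and only the position of its double bond differs. Nothing enters and nothing leaves, so reactant and product are isomers. Reading the two sides against each other, one carbon-carbon bond forms and one carbon-oxygen bond breaks, while each of the two double bonds of the chain shifts by one position. At the saddle point of this step the reacting atoms form a ring of six atoms, in a chair shape.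

Energies are electronic, at B3LYP-D3(BJ)/def2-SVP; the barrier is counted from the minimum at the reactant end of the path; each number in a solvent rests on single points at the gas-phase geometries and is set against the gas phase; 0.5 kcal/mol or less counts as about the same. The calculation gives the step a barrier of 14.8 kcal/mol in the gas phase. With the conductor-like model, acetonitrile lowers the barrier by 0.8 kcal/mol; toluene lowers it by 0.4 kcal/mol: the second counts as about the same as in the gas phase. With SMD, acetonitrile lowers the barrier by 1.0 kcal/mol; toluene lowers it by 0.7 kcal/mol. The conductor-like model and SMD lie within 0.5 kcal/mol of each other in the barrier, for each solvent. By charge is meant the IAO charge. The labelled atoms are the six of the chain as drawn, C1, C9, O5, C8, C4 and C2: C1-C2 forms, O5-C8 breaks, C9-O5 rises to a double bond, C8-C4 rises to a double bond, C1-C9 drops to a single bond and C4-C2 drops to a single bond. Signs aside, the labelled atoms bear 0.12 e more charge at the transition state than at the reactant end of the path. In every 100 steps computed alike whose labelled atoms bear over 0.10 e more charge, signs aside, at the transition state, acetonitrile in the conductor-like model lowers the barrier in 64, raises it in 16 and leaves it about the same in 20: this step belongs to the 64 with the lower barrier; in SMD acetonitrile lowers this step's barrier.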